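Start with what the forecaster could see, and what it could not. The forecaster could see the structures, the bonds that change, the level, the medium and the question asked, and it could see no number of the calculation. Put yourself in that seat and look at the step as drawn: `C[N-:6][N+:7]#[C:3]C(F)(F)F.CCC[C:9]#[C:2]C>>CCC[c:9]1[n:6](C)[n:7][c:3](C(F)(F)F)[c:2]1C`. As drawn, from left to right, this step is a 1,3-dipolar cycloaddition of a nitrile imine to an alkyne. Partner A is `C[N-:6][N+:7]#[C:3]C(F)(F)F`, which bears C3, N6 and N7, and partner B is `C[C:2]#[C:9]CCC`, which bears C2 and C9.

What can you read off the drawing? In partner A, N6 carries a methyl group and a negative formal charge. N7 carries a positive formal charge and is joined to C3 by a triple bond, and C3 bears the trifluoromethyl group. In partner B, the triple bond runs between C2 and C9; C2 carries a methyl group and C9 a propyl group. Which bonds must form? Two of them: C3-C2 and N6-C9. Now look across to the product. It contains a five-membered ring. The propyl group stays on C9, the methyl groups stay on N6 and C2, and the trifluoromethyl group stays on C3.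

What would you conclude from that alone? The forecaster reasoned that this dipole should be reactive and that the new ring should be strongly stabilised. It expected both points to hold the barrier down. It also thought the groups around both reacting ends should push the barrier back up. The forecaster inferred a figure for the barrier from that balance. The forecaster concluded that the transition state should be early and should resemble the separated molecules more than the ring. Both forming bonds should then be long. The forecaster reasoned that the trifluoromethyl group should drain electron density from C3. It expected the carbon-carbon distance to be the shorter of the two.

Now open the calculation. The saddle point has a single imaginary frequency of 312i cm-1, and the path has a single stage. Before any height, fix the yardstick: unless something else is named, barriers are counted from the separated molecules and given in electronic energy, in the gas phase, at ωB97M-V/def2-TZVP//B3LYP-D3(BJ)/def2-SVP. How high is the climb, then? Keeping the structures of the saddle point and of the minima on both sides as B3LYP-D3(BJ)/def2-SVP gave them, the barrier in electronic energy above the separated molecules in the gas phase is 5.3 kcal/mol at B3LYP-D3(BJ)/def2-SVP, 8.9 kcal/mol at B3LYP-D3(BJ)/def2-TZVP, 8.6 kcal/mol at PBE0-D3(BJ)/def2-TZVP, 11.8 kcal/mol at ωB97X-D/def2-TZVP and 10.0 kcal/mol at ωB97M-V/def2-TZVP. The blind forecast of 13.0 kcal/mol for the barrier in electronic energy above the separated molecules at ωB97M-V/def2-TZVP//B3LYP-D3(BJ)/def2-SVP in the gas phase lies 3.0 kcal/mol over the calculated value.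

What lies beyond the saddle point? Between the two ends of the step stands a -116.1 kcal/mol reaction energy between the separate, relaxed molecules of the two sides, in electronic energy at ωB97M-V/def2-TZVP//B3LYP-D3(BJ)/def2-SVP in the gas phase. And what happens once you surround the molecules with a medium? The barrier, counted from the separated molecules, rises by 1.8 kcal/mol on the way from the gas phase into the SMD (solvation model based on density) continuum model of toluene, at B3LYP-D3(BJ)/def2-SVP, in electronic energy. Likewise, the barrier, counted from the separated molecules, rises by 2.7 kcal/mol on the way from the gas phase into the SMD (solvation model based on density) continuum model of acetonitrile, at B3LYP-D3(BJ)/def2-SVP, in electronic energy.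

What does it cost to bring the partners into their saddle-point shapes? The electronic distortion energy of partner B at B3LYP-D3(BJ)/def2-SVP in the gas phase, 6.8 kcal/mol, is smaller than that of partner A, 10.9 kcal/mol. Set against that stands an electronic interaction energy of -12.5 kcal/mol between the two distorted partners at the transition state at B3LYP-D3(BJ)/def2-SVP in the gas phase. The frontier orbitals come next. The gap from the HOMO of partner A to the LUMO of partner B at B3LYP-D3(BJ)/def2-SVP, 8.2 eV, is larger than the gap from the HOMO of partner B to the LUMO of partner A at B3LYP-D3(BJ)/def2-SVP, 5.3 eV.

Now to the geometry of the saddle point. The optimised structure has C3-C2 at 2.34 Å at the transition state. The forecast of 2.25 Å for C3-C2 is 0.09 Å shorter than the calculated value and counts as a hit. On the other forming bond you find N6-C9 at 2.48 Å. The forecast of 2.45 Å for N6-C9 is 0.03 Å shorter than the calculated value and counts as a hit. For scale, the path ends with C3-C2 at 1.42 Å at the product end of the path and N6-C9 at 1.37 Å. What moves in the imaginary mode? Of the stretching of the two forming bonds in the imaginary mode, C3-C2 makes up 68%.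

Lengths are one measure, and bond orders are another: bond orders are Wiberg bond orders in the IAO basis and charges are IAO charges, at B3LYP-D3(BJ)/def2-SVP. How far have the forming bonds come? The saddle point shows a C3-C2 bond order of 0.22 at the transition state and an N6-C9 bond order of 0.17. In the old framework of the two partners, you read an N7-N6 bond order of 1.54, a C3-N7 bond order of 2.00 and a C2-C9 bond order of 2.57. Put as progress, C3-C2 has made 16% of its change in bond order, and N6-C9 has made 13% of its change in bond order. On average the two forming bonds stand at 15% of their change in bond order. As for the look of the transition state, the blind forecast that the transition state would be early holds: this is an early transition state.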